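`CC1=[N:8][C:1](=[CH2:2])[C:4](=O)O1`

Start with what you can read off the left side of the drawing: in a five-membered ring, C1 carries an exocyclic methylene group, C2, and stands between N8 and C4, while C4 is a carbonyl carbon that also bears the ring oxygen: `CC1=[N:8][C:1](=[CH2:2])[C:4](=O)O1>>CC1=[N+:8]=[C-:1][CH2:2][C:4](=O)O1`. The class of this step gathers steps that start from one molecule, drawn from a public data set and recomputed at one level, in each of which, as here, a carbon-carbon bond forms, a carbon-carbon bond breaks, a carbon-nitrogen single bond becomes a double bond and a carbon-carbon double bond becomes a single bond. In the steps of one class the same bonds change and the same ones share an atom; the members have at most 10 non-hydrogen atoms.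

What else does the reactant have around those atoms? N8 is double-bonded to a ring carbon with a methyl group on it, and that same carbon is joined to the ring oxygen. The ring oxygen and C4 with its carbonyl group make up a cyclic ester. What does C2 bear? You find two hydrogens and its double bond to C1, nothing more. The reactant has no formal charge anywhere.

Which bonds change, then? The C4-C2 bond forms and the C4-C1 bond breaks. The C1-C2 bond drops to a single bond, and the C1-N8 bond rises to a double bond. Three of the four labelled atoms form a ring at the saddle point, and the other labelled atom lies outside it.

What is new in the product? The ring is now six-membered, with C2 as a ring methylene group between C1 and C4. C1 bears a formal negative charge and has only C2 and N8 as neighbours. N8 bears a formal positive charge and has two double bonds.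

The two barriers told here count from the minimum at the reactant end of the path; in this class one molecule passes through the saddle point; all at B3LYP-D3(BJ)/def2-SVP, geometries and harmonic frequencies too, as an ideal gas at 298.15 K and 1 atm. The Gibbs free energy of activation is the electronic barrier plus the changes in zero-point energy and thermal enthalpy, plus the entropy term, which is minus the temperature times the change in entropy. -1.5 kcal/mol: that is the correction of this step, whose barrier is 75.0 kcal/mol in electronic energy and 73.5 kcal/mol in free energy. Among 110 steps of this class the correction runs from -2.5 kcal/mol to -0.8 kcal/mol in four cases of five, with -1.6 kcal/mol as its median; the step told here lies inside that range. The rule to carry over: electronic barrier less 1.6 kcal/mol gives the barrier in free energy, within 0.9 kcal/mol for at least four in five counted steps. Applied here the rule yields 73.4 kcal/mol, the calculation 73.5 kcal/mol; that leaves 0.1 kcal/mol, which is inside the margin.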